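I start with what the forecaster could see: the two drawn structures, the list of bonds that change, the method and the medium. It could see no energy, no distance, no bond order from the calculation. I put myself in the same seat and read the drawing.

The reactant is `C[c:6]1[cH:7]o[cH:9][c:4]1N`. It is a five-membered ring with one oxygen. C7 and C9 are the two ring carbons bonded to that oxygen. C6 bears the methyl group and C4 bears the amino group. The product is `C[C:6]1=[C:4](N)[CH:9]2O[CH:7]12`. In it C7 and C9 are bonded to each other, so the oxygen now sits in a three-membered ring. The four carbons C4, C6, C7 and C9 make a four-membered ring that shares the new bond with the small oxygen ring. One bond forms, C9-C7. Nothing breaks. In the drawing C4-C6 rises to a double bond, while C4-C9 and C6-C7 drop to single bonds.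

Now the forecast. The forecaster reasoned that the flat ring gives up its special stabilisation on closing. It reasoned that two small rings with badly bent angles are an expensive thing to buy. The product should therefore lie high above the reactant, and the barrier was expected to lie somewhat above that again. The forecaster thought that the return from such a bicycle costs only a small extra climb. It thought that the amino group could help the remaining double bond, but that this help would count for little against the rest. For a step that costs so much energy, the forecaster expected a transition state that looks like the bicyclic product. The two carbons should already stand close to each other there, and the forecaster argued that the whole travel of this pair across the ring is short anyway.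

I go to the geometry. The optimised saddle point has a single imaginary frequency of 691i cm-1. It shows a C9-C7 distance of 1.97 Å at the transition state, and the path ends with a C9-C7 distance of 1.46 Å at the product end of the path. On this length, the blind forecast of 1.95 Å for C9-C7 at the transition state came out 0.02 Å too short, which counts as a hit.

How far has the bonding come at that point? A convention is needed here: charges are IAO charges and bond orders are Wiberg bond orders in the IAO basis, at B3LYP-D3(BJ)/def2-SVP. The new contact carries a bond order of 0.48 for C9-C7 at the transition state. Around the carbon frame I find a bond order of 0.97 for C4-C9, a bond order of 1.51 for C4-C6 and a bond order of 1.10 for C6-C7. Along the path the bonds change in one stage. Counted against the product, C9-C7 has covered 41% of the way to its product bond order at the transition state. The blind forecast that the transition state would be late does not hold: the transition state is central.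

What about the two carbons themselves? C9 goes from a charge of -0.07 e on C9 at the reactant end of the path to a charge of -0.27 e on C9 at the transition state. C7 goes from a charge of 0.01 e on C7 at the reactant end of the path to a charge of 0.22 e on C7 at the transition state.

Now the energies, and the bookkeeping comes with them: barriers are counted from the minimum at the reactant end of the path; unless something else is named they are given in electronic energy, in the gas phase, at ωB97M-V/def2-TZVP//B3LYP-D3(BJ)/def2-SVP. The bicycle is reached with a reaction energy of 57.1 kcal/mol in electronic energy between the minima at the two ends of the path at ωB97M-V/def2-TZVP//B3LYP-D3(BJ)/def2-SVP in the gas phase. How high is the climb? I check the other functionals too. One gives a barrier of 96.6 kcal/mol in electronic energy above the minimum at the reactant end of the path at B3LYP-D3(BJ)/def2-SVP in the gas phase. Another gives a barrier of 96.5 kcal/mol in electronic energy above the minimum at the reactant end of the path at M06-2X/def2-TZVP//B3LYP-D3(BJ)/def2-SVP in the gas phase. The reference method yields a barrier of 95.1 kcal/mol in electronic energy above the minimum at the reactant end of the path at ωB97M-V/def2-TZVP//B3LYP-D3(BJ)/def2-SVP in the gas phase. Against this last value, the blind forecast of 68.0 kcal/mol for the barrier in electronic energy above the minimum at the reactant end of the path at ωB97M-V/def2-TZVP//B3LYP-D3(BJ)/def2-SVP in the gas phase came out 27.1 kcal/mol too low.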